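Which bonds have to be made and broken in the step `COc1ccccc1[C:1]1=[C:2](C(F)(F)F)[CH2:8][C:4](=[O:7])[CH2:6]1>>COc1ccccc1[C:1]([C:2](C(F)(F)F)=[CH2:8])=[CH2:6].[C-:4]#[O+:7]`, and what is its barrier?

As drawn, from left to right, this step is a cheletropic loss of carbon monoxide from a cyclic ketone to a diene.

C8-C4 and C6-C4 break: these are the two single bonds that hold the carbonyl carbon C4 in the ring. No bond forms between atoms that are apart in the reactant, and every other change is one of bond order. The reactant `COc1ccccc1[C:1]1=[C:2](C(F)(F)F)[CH2:8][C:4](=[O:7])[CH2:6]1` has a ring of five carbons, running C1, C2, C8, C4, C6 and back to C1. C1 and C2 are joined by the ring's carbon-carbon double bond, and neither of them carries a hydrogen. C1 bears a phenyl ring with a methoxy group on the carbon next to the point of attachment; C2 bears a trifluoromethyl group. C8 and C6 are methylene carbons with two hydrogens each: C8 links C2 to C4, and C6 links C1 to C4. Besides these two carbons, C4 bears only O7, as the ketone oxygen.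

C8-C2 rises to a double bond, C1-C6 rises to a double bond, and C2-C1 drops to a single bond. The organic product `[CH2:6]=[C:1]([C:2](=[CH2:8])C(F)(F)F)c1ccccc1OC` is an open-chain diene with C8 and C6 as its methylene ends; C1 keeps the aryl group and C2 the trifluoromethyl group. C4 leaves with O7 as carbon monoxide, `[C-:4]#[O+:7]`, where C4-O7 is drawn as a triple bond, with a formal negative charge on C4 and a formal positive charge on O7.

Counted from the reactant at its lowest located minimum: electronic energies, gas phase, geometries from B3LYP-D3(BJ)/def2-SVP throughout. 56.4 kcal/mol at B3LYP-D3(BJ)/def2-SVP, 57.5 kcal/mol at ωB97M-V/def2-TZVP: this step's barrier moves by +1.1 kcal/mol between the two. The class's own record, 378 steps computed alike: a median move of +2.5 kcal/mol, eight of ten from +1.2 kcal/mol to +3.4 kcal/mol: this step lies under the lower end of that span. A next step of this class computed alike: its barrier at B3LYP-D3(BJ)/def2-SVP plus the class's median, give or take 1.3 kcal/mol, is what to expect at ωB97M-V/def2-TZVP: it held in eight of ten or more of these steps. For this step the sum is 58.9 kcal/mol and the barrier at ωB97M-V/def2-TZVP 57.5 kcal/mol: 1.4 kcal/mol apart, outside the allowance.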